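Let us put the whole step on the board and look at it for a while: `CCC[C@H](O)CCCC[C@@H]1CCC[C@H]2[C@@H]1C[C@H](O)[C@@H](C)[N@H+:7]2[C@@:11](Oc1ccccc1)(OC(C)(C)C)[O-:9].c1ccc[c:3](=[O:8])[nH:1]1>>C1C[C@H]([C@H]2C[C@@H]([C@@H](C)[N:7]([C@H]2C1)[C@:11](Oc1ccccc1)([OH:9])OC(C)(C)C)O)CCCC[C@H](CCC)O.c1c[c:3]([OH:8])[n:1]cc1`.

The forecaster judged that in the gas phase the charge-separated reactant would be poorly stabilised. The forecaster reasoned that the alkoxide on C11 should be a far stronger base than anything else present. The forecaster thought the two flanking oxygen substituents would weaken it somewhat. It thought the ammonium a strong acid by comparison. Cancelling the charges should release a great deal of energy, even after paying for the loss of what the forecaster mistook for the pyridone's preferred tautomer; in the gas phase the hydroxy form is in fact slightly more stable. The forecaster concluded that the step should be strongly downhill. It assumed that both protons would be pre-organised in the reactants, and that little reorganisation would be needed. From these two thoughts the forecaster inferred its figure for the barrier.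

Now the board itself. In the substrate C11 bears O9 with a formal negative charge and N7 with a formal positive charge, and N7 bears H7. C11 also bears a phenoxy group and a tert-butoxy group. In the pyridone H1 sits on N1, and O8 sits on C3. On the right O9 bears the former H1 and O8 bears the former H7. O9-H1 and H7-O8 form; N7-H7 and N1-H1 break. Outside these atoms the rings and the side chain of the substrate are drawn alike on both sides.

What happens here is a proton relay via 2-pyridone which converts a zwitterionic tetrahedral adduct into the neutral form.

The forecaster reasoned that O9 should pull H1 first because O8 would be a weak base until N1 had largely lost its proton. At the saddle point H1 should stand somewhat beyond the midpoint of its transfer, close to O9. H7 should sit mainly on N7 and should only begin to bond to O8.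

Now we want energies, and the measure is gas-phase free energy (1 atm, 298 K, low modes treated after Grimme), from the path's first minimum; at the reactant end the molecules form one complex.

Behind the energies and coordinates stands OrbMol v2 (a neural network potential).

The step comes with a reaction energy that comes to 1.9 kcal/mol from one end of the path to the other, the products lying together as one complex. At this level, from complex to complex, the forecast of a strongly downhill step did not hold. The climb itself is a 5.1 kcal/mol barrier. The blind forecast of 3.0 kcal/mol for the barrier proved 2.1 kcal/mol too low. One arrangement and conformer of the partners was followed, and a lower one may exist.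

We turn to the bonds, and the bond orders are Wiberg's, by GFN2-xTB. Around C11 the computation finds a bond order of 1.05 for C11-O9 at the transition state and a bond order of 0.88 for N7-C11. Over in the pyridone ring stands a bond order of 1.25 for O8-C3. Around H1 we read a bond order of 0.73 for O9-H1 and a bond order of 0.12 for N1-H1. Around H7 we have a bond order of 0.39 for H7-O8 and a bond order of 0.49 for N7-H7.

Next, the distances, beginning with the two bonds that break: the computed reactant has N7-H7 of length 1.04 Å at the path's start and an N1-H1 distance of 1.05 Å at the reactant end. Around H1 the computed saddle point has N1-H1 measuring 1.65 Å in the transition structure and an O9-H1 distance of 1.02 Å at the saddle point. The guess of 1.25 Å for O9-H1 ended up 0.23 Å too long. Around H7 the same structure has N7-H7 measuring 1.24 Å in the transition state and an H7-O8 distance of 1.27 Å in the transition structure. The guess of 1.50 Å for H7-O8 came out 0.23 Å too long. The potential approximates ωB97M-V/def2-TZVPD. One shift fitted to DFT on steps of this kind lowered the energy of the saddle point by three tenths of a kcal/mol. A hydrogen bond that is not drawn joins a hydroxyl hydrogen of the substrate to O8 at the start and at the transition state.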